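Question: what barrier, what lengths of the forming bonds and what kind of transition state belong to the step `COC(=O)[C:3]#[N+:9][N-:1]C.C[C:4]#[C:2]C1OCCO1>>COC(=O)[c:3]1[n:9][n:1](C)[c:4](C)[c:2]1C1OCCO1`?

The forecaster could see the structures, the bonds that change, the level, the medium and what was asked; it could see no number of the calculation. The step drawn here, read from left to right, is a 1,3-dipolar cycloaddition of a nitrile imine to an alkyne. Partner A is `C[N-:1][N+:9]#[C:3]C(=O)OC`, which bears N1, C3 and N9, and partner B is `C[C:4]#[C:2]C1OCCO1`, which bears C2 and C4. In partner A, C3 carries the ester group, N9 stands between C3 and N1, and N1 carries a methyl group. In partner B, a triple bond joins C2 and C4; C4 carries a methyl group and C2 carries the dioxolane ring. Two bonds form, C3-C2 and N1-C4, and they close a ring of five atoms: C3, N9, N1, C4 and C2.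

The forecaster judged that the stiff pi bond of an alkyne would resist distortion. It reasoned that a nitrile imine with an acyl group would be a reactive dipole. The forecaster inferred its barrier from these two points. For the lengths, the forecaster reasoned that C3 would be the more electrophilic end of the dipole and that C2 would be the better nucleophilic carbon. It thought that C3-C2 should be the shorter forming bond at the transition state, with N1-C4 somewhat longer. The forecaster expected a strongly exothermic step because an aromatic ring would form from a linear dipole and an alkyne. It concluded that the transition state should be early, with both forming bonds still long.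

Now the calculation, starting from the separate partners. Partner A has the HOMO of partner A at -6.5 eV at B3LYP-D3(BJ)/def2-SVP and the LUMO of partner A at -1.2 eV at B3LYP-D3(BJ)/def2-SVP. Partner B has the HOMO of partner B at -7.0 eV at B3LYP-D3(BJ)/def2-SVP and the LUMO of partner B at 0.9 eV at B3LYP-D3(BJ)/def2-SVP. Across the two partners, the gap from the HOMO of partner A to the LUMO of partner B at B3LYP-D3(BJ)/def2-SVP, 7.4 eV, is larger than the gap from the HOMO of partner B to the LUMO of partner A at B3LYP-D3(BJ)/def2-SVP, 5.7 eV. The path has a single stage.

For the energies, energies are given in electronic energy at ωB97M-V/def2-TZVP//B3LYP-D3(BJ)/def2-SVP in the gas phase and a barrier is counted from the complex of the two partners, unless something else is named. The calculation gives a 14.1 kcal/mol barrier in electronic energy above the complex of the two partners at ωB97M-V/def2-TZVP//B3LYP-D3(BJ)/def2-SVP in the gas phase. The blind forecast of 13.0 kcal/mol for the barrier in electronic energy above the complex of the two partners at ωB97M-V/def2-TZVP//B3LYP-D3(BJ)/def2-SVP in the gas phase proved 1.1 kcal/mol too low, which counts as a hit. The step as a whole comes to a reaction energy of -107.9 kcal/mol in electronic energy between the minima at the two ends of the path at ωB97M-V/def2-TZVP//B3LYP-D3(BJ)/def2-SVP in the gas phase.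

Next comes the geometry of the two forming bonds. On the carbon side of the new ring, the optimised structure has a C3-C2 distance of 2.30 Å at the transition state. The forecast of 2.25 Å for C3-C2 proved 0.05 Å too short, which counts as a hit. The nitrogen end of partner A meets partner B with an N1-C4 distance of 2.53 Å. The forecast of 2.50 Å for N1-C4 proved 0.03 Å too short, which counts as a hit. The path closes with a C3-C2 distance of 1.43 Å at the product end of the path and an N1-C4 distance of 1.37 Å.

The remaining question is the look of the transition state. The charges are IAO charges and the bond orders are of Wiberg's kind, in the IAO basis, at B3LYP-D3(BJ)/def2-SVP. The forming bonds show C3-C2 with a bond order of 0.21 at the transition state and N1-C4 with a bond order of 0.16. The bonds inside the partners stand at N9-N1 with a bond order of 1.50, C3-N9 with a bond order of 2.04 and C2-C4 with a bond order of 2.57. C3-C2 has made 17% of its change in bond order, and N1-C4 has made 13% of its change in bond order. On average the two forming bonds stand at 15% of their change in bond order. The blind forecast that the transition state would be early holds: this is an early transition state.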